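`C/[N:4]=[C:3](\c1ccc([N+](=O)[O-])cc1)[O:6][C:1](C)=O`

C3 of the reactant carries three things as drawn: a benzene ring with a nitro group para to C3, a double bond to N4, and a single bond to O6. The reaction as drawn is `C/[N:4]=[C:3](\c1ccc([N+](=O)[O-])cc1)[O:6][C:1](C)=O>>C[N:4]([C:3](c1ccc([N+](=O)[O-])cc1)=[O:6])[C:1](C)=O`. The step drawn here, read from left to right, is a Mumm rearrangement.

Look at the neighbours of C3 in turn. N4 bears one methyl group, and that methyl group and O6 lie on opposite sides of the C3-N4 double bond as drawn. O6 links C3 to C1. C1 is the carbonyl carbon of an acetyl group: it carries a methyl group and a doubly bonded oxygen that has no label. In the reactant, C1 and N4 have no bond between them, and the path from one to the other runs through O6 and C3.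

One bond forms, one bond breaks, and two more change order. N4-C1 forms as a new bond. O6-C1 breaks. C3-O6 rises to a double bond, and C3-N4 drops to a single bond. The acetyl group has thus passed from oxygen to nitrogen across C3. The benzene ring, the nitro group and both methyl groups stand outside the list of changing bonds, and no ring forms or opens.

What is new in the product is a nitrogen with two carbonyl carbons on it: N4 now bears C1 and C3 beside its methyl group, and O6 is the carbonyl oxygen of C3, which still carries the nitro-substituted ring.

Geometries from B3LYP-D3(BJ)/def2-SVP; on them electronic energies in the gas phase, barriers from the reactant at its lowest located minimum.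

18.2 kcal/mol at B3LYP/def2-SVP, 18.4 kcal/mol at B3LYP-D3(BJ)/def2-SVP: this step's barrier moves by +0.2 kcal/mol between the two.

Eight of ten of the 52 steps of its class computed alike show a move between -1.8 kcal/mol and +0.3 kcal/mol, with a median of -0.9 kcal/mol: this step lies inside that span.

A next step of this class computed alike: its barrier at B3LYP/def2-SVP plus the class's median, give or take 1.2 kcal/mol, is what to expect at B3LYP-D3(BJ)/def2-SVP: it held in eight of ten or more of these steps.

This step's own sum, 17.3 kcal/mol, misses its barrier at B3LYP-D3(BJ)/def2-SVP by 1.1 kcal/mol: within the allowance; without the median added the miss is 0.2 kcal/mol; this step is one of the 52 steps counted.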